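How high is the barrier for `C[C:3](N[CH:8]=[O:4])=[CH2:6]>>C[C@:3]12N[C@H:8]1[O:4][CH2:6]2`, and how far does that number differ from one level of theory to the next?

Start with the bonds. C3-C8 and C6-O4 are the two new bonds. C3-C6 drops to a single bond, and C8-O4 drops to a single bond. Now look at the skeleton this makes. The nitrogen already links C3 and C8, so the new bond C3-C8 closes a three-membered ring. C3, C8, O4 and C6 make up a four-membered ring, and the two rings share C3-C8, with the methyl group staying on C3.

At the saddle point of this step, the reacting atoms form a ring of four atoms. That saddle point and the minima on both sides were optimised at B3LYP-D3(BJ)/def2-SVP, in gas phase. Every other level you will meet here is a single point on those structures.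

Your question therefore comes in parts. How high is the barrier at the level of the geometry? What does the dispersion term contribute? And what comes from a level with another basis set?

Barriers are counted from the minimum at the reactant end of the path; unless something else is named they are given in electronic energy, in the gas phase, at B3LYP-D3(BJ)/def2-SVP. For the first part, the calculation arrives at a barrier of 99.8 kcal/mol in electronic energy above the minimum at the reactant end of the path at B3LYP-D3(BJ)/def2-SVP in the gas phase. Between the two ends of the path it has a 58.7 kcal/mol reaction energy in electronic energy between the minima at the two ends of the path at B3LYP-D3(BJ)/def2-SVP in the gas phase.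

Next, take B3LYP/def2-SVP, the name without the dispersion term. The single point there yields a barrier of 99.6 kcal/mol in electronic energy above the minimum at the reactant end of the path at B3LYP/def2-SVP//B3LYP-D3(BJ)/def2-SVP in the gas phase. For the two ends, the same single points yield a 58.2 kcal/mol reaction energy in electronic energy between the minima at the two ends of the path at B3LYP/def2-SVP//B3LYP-D3(BJ)/def2-SVP in the gas phase. As for the second part, at B3LYP-D3(BJ)/def2-SVP, in electronic energy, the D3(BJ) dispersion term moves the barrier, counted from the minimum at the reactant end of the path, by 0.2 kcal/mol, which counts as about the same.

The remaining name differs in functional and in basis set: ωB97M-V/def2-TZVP. Its single point returns a barrier of 95.8 kcal/mol in electronic energy above the minimum at the reactant end of the path at ωB97M-V/def2-TZVP//B3LYP-D3(BJ)/def2-SVP in the gas phase. For the two ends, we have a 50.7 kcal/mol reaction energy in electronic energy between the minima at the two ends of the path at ωB97M-V/def2-TZVP//B3LYP-D3(BJ)/def2-SVP in the gas phase. Set against B3LYP-D3(BJ)/def2-SVP, ωB97M-V/def2-TZVP//B3LYP-D3(BJ)/def2-SVP lowers the barrier, counted from the minimum at the reactant end of the path, by 4.0 kcal/mol, both in electronic energy in the gas phase.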